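Both reactants carry the same xanthate end and differ on one arm of the carbon that bears it. One is `C[CH2:3][C@H:5](CCC(=O)OC)[O:7][C:2](=[S:6])SC`, the other `C[CH2:3][C@H:5](CC(=O)C(F)(F)F)[O:7][C:2](=[S:6])SC`. In each, C5 holds the oxygen O7, which leads through C2 to the thione sulfur S6, and the neighbouring C3 belongs to the ethyl arm and carries H3. The other arm of C5 begins with a methylene in both molecules. To that methylene is attached a (methoxycarbonyl)methyl group in one member and a trifluoroacetyl group in the other. That group sits on no reacting atom.

For the (methoxycarbonyl)methyl member the step is drawn as `COC(=O)CC[C@@H:5]([CH2:3]C)[O:7][C:2](SC)=[S:6]>>COC(=O)CC/[CH:5]=[CH:3]\C.CS[C:2](=[O:7])[SH:6]`, and the trifluoroacetyl member carries the same labels. H3 passes from C3 to S6: H3-S6 forms, while H3-C3 and C5-O7 break. C3-C5 rises to a double bond, O7-C2 rises to a double bond and C2-S6 drops to a single bond. The reacting atoms form a ring of six atoms at the transition state of both members.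

The forecaster reasoned that C5 would carry a partial positive charge at the saddle point. It reasoned that the ester would act on C5 only weakly from two methylenes away. It expected a considerably stronger pull from the ketone carbonyl with its trifluoromethyl group. That pull should destabilize the electron-poor C5 and should raise the barrier of the trifluoroacetyl member. The forecaster concluded that the (methoxycarbonyl)methyl member would have the lower barrier, and it guessed a figure for the gap.

Here the level is ωB97M-V/def2-TZVP//B3LYP-D3(BJ)/def2-SVP in the gas phase, energies are told in electronic energy and a barrier is measured from the reactant at its lowest located minimum, save where something else is named. The blind forecast that the (methoxycarbonyl)methyl member would have the lower barrier holds: the barrier in electronic energy above the reactant at its lowest located minimum at ωB97M-V/def2-TZVP//B3LYP-D3(BJ)/def2-SVP in the gas phase for the (methoxycarbonyl)methyl member, 41.1 kcal/mol, is lower than that for the trifluoroacetyl member, 45.1 kcal/mol. On the size of the difference, the blind forecast of 2.0 kcal/mol for the gap by which the (methoxycarbonyl)methyl member would lie below the other, both barriers taken in electronic energy above the reactant at its lowest located minimum at ωB97M-V/def2-TZVP//B3LYP-D3(BJ)/def2-SVP in the gas phase, came out 2.0 kcal/mol too small, which counts as a hit. Expressed as a single computed difference, the barrier in electronic energy above the reactant at its lowest located minimum at ωB97M-V/def2-TZVP//B3LYP-D3(BJ)/def2-SVP in the gas phase of the trifluoroacetyl member lies 4.0 kcal/mol above that of the (methoxycarbonyl)methyl member.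

The group stands on the carbon next to C5. The bond to ask about next is C5-O7. In the optimised structures, C5-O7 at the transition state of the trifluoroacetyl member, 2.07 Å, is shorter than that bond at the transition state of the (methoxycarbonyl)methyl member, 2.19 Å. Then comes the bond to sulfur: H3-S6 at the transition state of the (methoxycarbonyl)methyl member, 1.87 Å, is shorter than that bond at the transition state of the trifluoroacetyl member, 1.91 Å.

How far have the bonds come? By bond order is meant the Wiberg bond order in the IAO basis, at B3LYP-D3(BJ)/def2-SVP. With that measure, the mean share of their change in bond order that the three forming and breaking bonds have made at the transition state of the trifluoroacetyl member, 40%, is smaller than that at the transition state of the (methoxycarbonyl)methyl member, 46%. Each member can then be read bond by bond. At the transition state of the (methoxycarbonyl)methyl member, H3-S6 is less advanced than C5-O7, and C5-O7 is further along than H3-C3 at the transition state of the (methoxycarbonyl)methyl member. Turning to the other member, at the transition state of the trifluoroacetyl member, C5-O7 is further along than H3-C3, and at the transition state of the trifluoroacetyl member, H3-S6 is less advanced than C5-O7. The two members are about the same in the H3-C3 distance and the synchronicity, all at the transition state. For the place of the saddle point on the path, the transition state is central in both members.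

For the computed end of the step, the reaction energy in electronic energy between the separate, relaxed molecules of the two sides at ωB97M-V/def2-TZVP//B3LYP-D3(BJ)/def2-SVP in the gas phase for the (methoxycarbonyl)methyl member, 15.6 kcal/mol, is higher than that for the trifluoroacetyl member, 14.1 kcal/mol. For comparison, the calculation also finds that the barrier in electronic energy above the reactant at its lowest located minimum at B3LYP-D3(BJ)/def2-SVP in the gas phase for the trifluoroacetyl member, 37.9 kcal/mol, is higher than that for the (methoxycarbonyl)methyl member, 36.3 kcal/mol.

Does the C5-O7 distance at the transition state go along with the barrier in this pair?

In this pair the lower barrier in electronic energy above the reactant at its lowest located minimum at ωB97M-V/def2-TZVP//B3LYP-D3(BJ)/def2-SVP in the gas phase goes with the longer C5-O7 distance at the transition state.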